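A: A first thought came to the forecaster straight from the structures. They are these: `CO[C:7]([C@H:1](C)[CH2:3][CH:4]=[CH2:6])=[CH2:2]>>CO/[C:7](=[CH:1]/C)[CH2:2][CH2:6][CH:4]=[CH2:3]`. As drawn, from left to right, this step is a Cope rearrangement. The forecaster pictured one cyclic shift of six atoms with no intermediate.

B: What can anyone read off the drawing?

A: C6-C2 forms and C3-C1 breaks. C7-C2 drops to a single bond and C1-C7 rises to a double bond. C6-C4 drops to a single bond and C4-C3 rises to a double bond. The methoxy group stands on C7, and the methyl group stands on C1.

B: What did the forecaster make of those two groups?

A: The forecaster reasoned that the methoxy group on C7 would tighten the cyclic array and lower the barrier. The forecaster argued that the methyl group on C1 would weaken the bond being broken. It also expected the step to release energy.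

B: Was anything expected to work against them?

A: The forecaster thought the boat arrangement would cost extra against a chair. It weighed these effects and concluded on one figure for the barrier.

B: And the geometry of the saddle point?

A: The forecaster expected C6-C2 to be the longer of the two partial bonds, since the forming bond was thought to trail in a step that releases energy. The forecaster concluded that the transition state would be central.

B: Then to the calculation. How high is the climb?

A: What follows is enthalpy at ωB97M-V/def2-TZVP on geometries from B3LYP-D3(BJ)/def2-SVP in the gas phase, with each barrier counted from the minimum at the reactant end of the path, wherever nothing else is named. The path computed for this step runs through the boat saddle point. The calculation gives a 44.7 kcal/mol barrier in enthalpy above the minimum at the reactant end of the path at ωB97M-V/def2-TZVP//B3LYP-D3(BJ)/def2-SVP in the gas phase. The blind forecast of 37.0 kcal/mol for the barrier in enthalpy above the minimum at the reactant end of the path at ωB97M-V/def2-TZVP//B3LYP-D3(BJ)/def2-SVP in the gas phase was 7.7 kcal/mol too low.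

B: Now the two bonds that carry the change. Which comes up?

A: Start with the new one, C6-C2 measuring 2.13 Å at the transition state. The forecast of 2.20 Å for C6-C2 was 0.07 Å too long, which counts as a hit.

B: And the bond that breaks?

A: Here comes C3-C1 measuring 1.55 Å at the reactant end of the path, and then C3-C1 measuring 2.19 Å at the transition state. The forecast of 2.02 Å for C3-C1 was 0.17 Å too short. The guess that C6-C2 would be the longer of the two partial bonds did not hold.

B: What motion belongs to the saddle point?

A: The optimised structure has a single imaginary frequency of 500i cm-1. C6-C2 makes up 51% of the stretching of the two forming and breaking bonds in the imaginary mode, and C3-C1 makes up 49% of the stretching of the two forming and breaking bonds in the imaginary mode.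

B: How far have the bonds come by then?

A: Charges are IAO charges and bond orders are Wiberg bond orders in the IAO basis, at B3LYP-D3(BJ)/def2-SVP. The two bonds in question stand at a bond order of 0.46 for C6-C2 at the transition state and a bond order of 0.41 for C3-C1. Around C4 the computed structure has a bond order of 1.48 for C4-C3 and a bond order of 1.43 for C6-C4. Around C7 it has a bond order of 1.38 for C1-C7 and a bond order of 1.38 for C7-C2.

B: What do the charges on the atoms of the new bond look like?

A: C2 carries -0.42 e on C2 at the reactant end of the path, then -0.33 e on C2 at the transition state. C6 carries -0.30 e on C6 at the reactant end of the path, then -0.26 e on C6 at the transition state.

B: And the course of the whole path?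

A: Along the path the bonds change in one stage. The saddle point has a synchronicity of 0.89 at the transition state. C6-C2 has covered 46% of the way to its product bond order at the transition state, and C3-C1 has covered 58% of the way to its product bond order. The two forming and breaking bonds have made 52% of their change in bond order on average. The blind forecast that the transition state would be central holds: the transition state is central.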